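How high is the barrier for the trifluoroacetyl group on the ring nitrogen of this spiro compound? The drawing sets out the case: `C1[C@]23c4c(cc(OC)c(c4OC)OC)CC[C@@H:1]3[N:5]([CH2:3]CC2=CC(C=1OC)=O)[C:6](=[O:4])[C:2](F)(F)F` The moving part is C6-N5. What happens here is a rotation about the carbon-nitrogen bond of a tertiary amide. N5 carries C6, the ring methine C1 and the ring methylene C3. C1 is bonded to a quaternary spiro carbon, which also joins a dienone ring and a methoxy-substituted aromatic ring, while C6 bears O4 and the trifluoromethyl carbon C2. Energies and structures were obtained with OrbMol v2, a neural network potential.

A forecast came first, and the forecaster saw the kind of step, the drawing and a short note on the start, and no number. It reasoned that the partial double-bond character of C6-N5 set the barrier, and that the electron-withdrawing trifluoromethyl group made C6 hungrier for the nitrogen lone pair yet also destabilised the planar form through crowding and dipole effects, leaving a barrier like that of an ordinary tertiary amide. In the gas phase nothing stabilised the polar planar ground state, and the branched C1 crowded the planar amide, so it took both factors to trim the barrier somewhat. At the start it placed the bulky C1 beside the small oxygen O4 and the unbranched C3 facing the trifluoromethyl carbon C2, and it judged this the comfortable arrangement. At the end it saw C1 pushed against the trifluoromethyl group, though the lone hydrogen on C1 could point toward that group and limit the clash, so it put the end modestly higher. At the saddle point it pictured the lone pair out of conjugation and the nitrogen pyramidal, with the axis stretched almost to a single bond.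

The energies come first. Counting starts at the first minimum, with gas-phase electronic energy. The calculation returns a 19.8 kcal/mol barrier. One initial conformer lies behind the barrier. On the barrier the forecaster said 16.5 kcal/mol, which is 3.3 kcal/mol too low. The end lies 1.8 kcal/mol above the start. The same profile holds 18.0 kcal/mol for the reverse step. The guess of 1.3 kcal/mol for end minus start came out 0.5 kcal/mol too low.

The geometry follows, beginning with the torsions about the moving bond. The side of O4 is held by C1 at the start and by C3 at the end. The dihedral angle O4-C6-N5-C3 moves from about 180° through 76° in the transition structure to about 10°. The torsion O4-C6-N5-C1 runs from about -5° at the start to -72° in the transition state and to about 165° at the end. Just one of the two paths over the top was calculated. At the saddle point both groups on N5 lean toward O4, one on each face of the carbonyl plane. C6-N5 moves from 1.35 Å at the start to 1.40 Å at the transition state and to 1.36 Å at the end. For the axis at the transition state the guess came to 1.44 Å, 0.04 Å too long. The angle sum at N5 goes from 360° at the start to about 350° at the saddle point and to 355° at the end. The remaining bonds on C6 complete the picture. C6-O4 measures 1.20 Å in the transition structure, against 1.21 Å at the start and 1.21 Å at the end. C6-C2 stays at 1.55 Å throughout. OrbMol v2 imitates ωB97M-V in def2-TZVPD.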